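Start with what the forecaster could see, and what it could not. On its desk lay the drawn structures, the bonds that change, the level, the medium and the question; nothing from the calculation lay there, and no number of any kind. You see the same drawing now: `C/[CH:4]=[C:6](/C)[O:9][B:8](C)C.C=C[CH:1]=[O:5]>>C=C[C@H:1]([C@H:4](C)[C:6](C)=[O:9])[O:5][B:8](C)C`.

As drawn, from left to right, this step is an aldol addition of a boron enolate to an aldehyde over a ring of six in which boron passes from the enolate's oxygen to the aldehyde's.

Partner A is `C/[CH:4]=[C:6](/C)[O:9][B:8](C)C`, which bears C4, C6, B8 and O9, and partner B is `C=C[CH:1]=[O:5]`, which bears C1 and O5.

What can you read off without computing anything? In partner A, C4 and C6 share the double bond, and O9 on C6 carries B8 with its two methyl groups. In partner B, C1 carries O5 as a carbonyl oxygen, and it also carries a vinyl group. Two bonds form, C4-C1 and B8-O5, and one breaks, O9-B8. C6-O9 rises to a double bond, while C4-C6 and O5-C1 each drop to a single bond. Walk around the ring and you count six atoms: C4, C6, O9, B8, O5 and C1.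

So what might someone with only these drawings say? The forecaster reasoned that the empty orbital on boron would reach the aldehyde oxygen as the ring closes. That should activate the aldehyde carbon strongly, and the enolate was expected to be a good nucleophile. The forecaster argued that the new boron-oxygen bond would compensate for the breaking one. The barrier above the separated molecules should then be low. The forecaster reasoned that a low barrier and a strongly downhill step would put the transition state early. At that point C4-C1 should still be long, short of a formed bond. O9-B8 should be stretched only modestly as boron starts to bind O5. The forecaster concluded that the transition state would be early.

Now open the calculation. Energies are given in electronic energy at ωB97M-V/def2-TZVP//B3LYP-D3(BJ)/def2-SVP in the gas phase, unless something else is named, and a barrier is counted from the separated molecules.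

What separates the two ends of the step? The calculation reports a reaction energy of -26.2 kcal/mol in electronic energy between the separate, relaxed molecules of the two sides at ωB97M-V/def2-TZVP//B3LYP-D3(BJ)/def2-SVP in the gas phase. And how high is the climb on the way there? It comes out as a barrier in electronic energy above the separated molecules at ωB97M-V/def2-TZVP//B3LYP-D3(BJ)/def2-SVP in the gas phase that comes to 3.2 kcal/mol. The blind forecast of 8.0 kcal/mol for the barrier in electronic energy above the separated molecules at ωB97M-V/def2-TZVP//B3LYP-D3(BJ)/def2-SVP in the gas phase lies 4.8 kcal/mol over the calculated value.

What does it take to bend the two partners into that geometry? The electronic distortion energy of partner B at B3LYP-D3(BJ)/def2-SVP in the gas phase, 11.4 kcal/mol, is smaller than that of partner A, 49.1 kcal/mol. Set against these stands an electronic interaction energy of -61.9 kcal/mol between the two distorted partners at the transition state at B3LYP-D3(BJ)/def2-SVP in the gas phase. And the orbitals of the two partners? The gap from the HOMO of partner A to the LUMO of partner B at B3LYP-D3(BJ)/def2-SVP, 4.3 eV, is smaller than the gap from the HOMO of partner B to the LUMO of partner A at B3LYP-D3(BJ)/def2-SVP, 7.6 eV.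

Next, look at the ring itself. At the transition state the reacting atoms form a ring of six in a chair: these six atoms lie roughly as in the chair form of cyclohexane, not as in its boat form.

How long is the new carbon-carbon contact there? The optimised structure has C4-C1 at 2.21 Å at the transition state. The forecast of 2.25 Å for C4-C1 is 0.04 Å longer than the calculated value and counts as a hit. For scale, you will find C4-C1 at 1.56 Å at the product end of the path.

What about the bond that boron leaves? You begin from O9-B8 at 1.38 Å at the reactant end of the path, and the structure at the saddle of the path has O9-B8 at 1.59 Å at the transition state. The forecast of 1.47 Å for O9-B8 is 0.12 Å shorter than the calculated value and counts as a hit. Look now at both of boron's contacts: O9-B8 at the transition state, 1.59 Å, is longer than B8-O5, 1.54 Å.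

Lengths alone leave you comparing unlike bonds, so you need a second measure. By bond order is meant the Wiberg bond order in the IAO basis, by charge the IAO charge, at B3LYP-D3(BJ)/def2-SVP.

How much charge passes between the partners? Partner A has taken up 0.04 e of charge at the transition state, and partner B has given up 0.04 e of charge at the transition state.

And the bonds themselves? In the calculation you meet a bond order of 0.35 for C4-C1 at the transition state, a bond order of 0.74 for B8-O5 and a bond order of 0.69 for O9-B8. How far has each come on its own scale? C4-C1 stands at 37% of its change in bond order, and B8-O5 stands at 60% of its change in bond order. For the breaking bond, O9-B8 stands at 42% of its change in bond order. O9-B8 and C4-C1 are about equally far along at the transition state. Over all three, the three forming and breaking bonds have made 46% of their change in bond order on average at the transition state.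

As for the place of this point on the path, the blind forecast that the transition state would be early does not hold: the saddle point is central.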